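Trust the labels and nothing else. In `COC[C:6]#[N+:2][N-:3][C:7](C(F)(F)F)=[CH2:9]>>COC[C:6]1=[N:2][N:3]=[C:7](C(F)(F)F)[CH2:9]1` the bond to be made is C6-C9, and no bond is drawn as broken. Read the left side atom by atom: the chain runs C6, N2, N3, C7, C9. C6 carries the methoxymethyl group and a triple bond to N2, which bears a formal plus charge. N3 bears a formal minus charge and is joined to N2 by a single bond. C7 carries the trifluoromethyl group and a double bond to C9, the methylene end. Now the right side. C6-N2 is drawn double there. C7-C9 drops to a single bond. N3-C7 rises to a double bond. N3-N2 is drawn single on both sides. Neither nitrogen carries a formal charge on the right. The product holds a five-membered ring. No bond to the methoxymethyl oxygen or to the fluorine atoms changes as drawn.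

As drawn, from left to right, this step is a 1,5-electrocyclisation of an N-vinyl nitrile imine.

A drawing carries neither an energy nor a bond order. What it leaves open is the height of the barrier, the place of the transition state and the distance between C6 and C9 along the way. Those come from the calculation. Energies are given in electronic energy at B3LYP-D3(BJ)/def2-SVP in the gas phase and a barrier is counted from the minimum at the reactant end of the path, unless something else is named. The bond orders are of Wiberg's kind, in the IAO basis and the charges are IAO charges.

Start with the two ends of the chain, C6 and C9. How far apart do they stand, and at what cost? The point at 26% of the stretch of the path in which the bonds change has an electronic energy at B3LYP-D3(BJ)/def2-SVP in the gas phase of 18.2 kcal/mol above the minimum at the reactant end of the path, with 2.40 Å for C6-C9 (bond order 0.28). Where does the transition state lie? The transition state is reached at 31% of the stretch of the path in which the bonds change. How far has the bond change come there? Judged by how far the bond change has come at the transition state, 27% (under 40% early, over 60% late), the transition state is early; the per cent of the stretch says where it lies on the way, which is another measure. How high is that barrier, and what does a second functional make of it? The calculation finds an 18.4 kcal/mol barrier in electronic energy above the minimum at the reactant end of the path at B3LYP-D3(BJ)/def2-SVP in the gas phase and a 15.3 kcal/mol barrier in electronic energy above the minimum at the reactant end of the path at ωB97M-V/def2-TZVP//B3LYP-D3(BJ)/def2-SVP in the gas phase. The path runs in one stage.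

Stay with C6-C9. At what point of the stretch does it pass the middle of its change? C6-C9 reaches half of its change at 49% of the stretch of the path in which the bonds change. And once C6-C9 has passed that mark, where does the energy stand? The point at 52% of the stretch of the path in which the bonds change has an electronic energy at B3LYP-D3(BJ)/def2-SVP in the gas phase of 13.6 kcal/mol above the minimum at the reactant end of the path, with 2.13 Å for C6-C9 (bond order 0.59). What do C6 and C9 show at the far side of the stretch? The point at 95% of that stretch has an energy of -19.7 kcal/mol, with 1.68 Å for C6-C9 (bond order 0.94). The path goes on beyond the point at 95% of that stretch: the energy there is still 16.3 kcal/mol above the minimum at the product end of the path. The step carries a reaction energy of -36.0 kcal/mol in electronic energy between the minima at the two ends of the path at B3LYP-D3(BJ)/def2-SVP in the gas phase. This step's reaction energy is better taken from ωB97M-V/def2-TZVP, which on the same geometries gives -47.1 kcal/mol.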